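We put the step on the board: `FC(F)(F)[C:6]([CH:2]=[CH2:1])=[CH2:9].C/[N:8]=[CH:7]/C1CC1>>C[N:8]1[CH2:9][C:6](C(F)(F)F)=[CH:2][CH2:1][C@@H:7]1C1CC1`. At first sight the forecaster thought the electronic match would be poor. As drawn, from left to right, this step is a hetero-Diels-Alder reaction of a diene with a heterodienophile. Partner A is `[CH2:1]=[CH:2][C:6](=[CH2:9])C(F)(F)F`, which bears C1, C2, C6 and C9, and partner B is `C/[N:8]=[CH:7]/C1CC1`, which bears C7 and N8. Partner A carries a trifluoromethyl group on C6, and its two ends are C1 and C9. Partner B has a double bond between C7 and N8, with a cyclopropyl group on C7 and a methyl group on N8. C1-C7 and C9-N8 are the two bonds that form, and a ring of six atoms closes. C1-C2, C6-C9 and C7-N8 each drop to a single bond, and C2-C6 rises to a double bond.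

Let us follow the forecaster's reasoning from there. The forecaster reasoned that the trifluoromethyl group would withdraw density from partner A. It reasoned that partner B would be neither a strong electrophile nor a strong nucleophile. The forecaster concluded that this mismatch would set the height of the barrier. The forecaster reasoned that the trifluoromethyl group would make C9 the electrophilic end of partner A and leave C1 the nucleophilic one. It expected C7 to be the electrophilic end of partner B, so C1-C7 should be the more advanced bond. The forecaster thought repulsion between the nitrogen lone pair and the pi cloud of partner A would make C9-N8 lag. It pictured both forming bonds still extended and a central transition state.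

Now we turn to the calculation. For the energies on the board from here on, the level is B3LYP-D3(BJ)/def2-TZVP//B3LYP-D3(BJ)/def2-SVP in the gas phase, the energies are given in electronic energy and a barrier is counted from the separated molecules, unless something else is named. We begin with the orbitals. Partner A offers the HOMO of partner A at -7.2 eV at B3LYP-D3(BJ)/def2-SVP and the LUMO of partner A at -1.6 eV at B3LYP-D3(BJ)/def2-SVP. Partner B offers the HOMO of partner B at -6.7 eV at B3LYP-D3(BJ)/def2-SVP and the LUMO of partner B at 0.1 eV at B3LYP-D3(BJ)/def2-SVP. Across the two partners, the gap from the HOMO of partner B to the LUMO of partner A at B3LYP-D3(BJ)/def2-SVP, 5.1 eV, is smaller than the gap from the HOMO of partner A to the LUMO of partner B at B3LYP-D3(BJ)/def2-SVP, 7.2 eV.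

Next we bring the partners into the shapes they take at the saddle point. We pay 17.9 kcal/mol of electronic energy to distort partner A into its transition-state shape at B3LYP-D3(BJ)/def2-SVP in the gas phase, then 4.3 kcal/mol of electronic energy to distort partner B into its transition-state shape at B3LYP-D3(BJ)/def2-SVP in the gas phase. Against that cost stands an electronic interaction energy of -10.5 kcal/mol between the two distorted partners at the transition state at B3LYP-D3(BJ)/def2-SVP in the gas phase. The 17.9 kcal/mol of electronic energy to distort partner A, the 4.3 kcal/mol of electronic energy to distort partner B and the electronic interaction energy of -10.5 kcal/mol between them add up to the barrier of 11.7 kcal/mol in electronic energy above the separated molecules at B3LYP-D3(BJ)/def2-SVP in the gas phase. The climb we want comes out as a 16.2 kcal/mol barrier at B3LYP-D3(BJ)/def2-TZVP//B3LYP-D3(BJ)/def2-SVP in the gas phase, in electronic energy, above the separated molecules. The blind forecast of 27.0 kcal/mol for the barrier in electronic energy above the separated molecules at B3LYP-D3(BJ)/def2-TZVP//B3LYP-D3(BJ)/def2-SVP in the gas phase turned out 10.8 kcal/mol too high. Across the whole step the calculation has a reaction energy of -27.6 kcal/mol at B3LYP-D3(BJ)/def2-TZVP//B3LYP-D3(BJ)/def2-SVP in the gas phase, in electronic energy, between the separate, relaxed molecules of the two sides.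

Now the geometry. The path runs in one stage. The carbon-carbon side comes first on our board, where the optimised structures have C1-C7 measuring 1.55 Å at the product end of the path and C1-C7 measuring 2.93 Å at the transition state. The forecast of 2.15 Å for C1-C7 turned out 0.78 Å too short. Turning to the nitrogen side, we read C9-N8 measuring 1.46 Å at the product end of the path and C9-N8 measuring 1.79 Å at the transition state. The forecast of 2.35 Å for C9-N8 turned out 0.56 Å too long.

How far have the bonds come? The bond orders are of Wiberg's kind, in the IAO basis and the charges are IAO charges, at B3LYP-D3(BJ)/def2-SVP. The transition state shows a C1-C7 bond order of 0.12 at the transition state and a C9-N8 bond order of 0.58. The bonds of partner A stand at a C2-C6 bond order of 1.24, a C1-C2 bond order of 1.72 and a C6-C9 bond order of 1.30. In partner B we find a C7-N8 bond order of 1.63. C1-C7 has covered 12% of the way to its product bond order, and C9-N8 has covered 57% of the way to its product bond order. The forecast that C1-C7 would be the more advanced bond does not hold: C9-N8 leads. The two forming bonds have made 35% of their change in bond order on average. The blind forecast that the transition state would be central does not hold: the saddle point is early. With the geometries unchanged, a better level, ωB97M-V/def2-TZVP, gives this step a barrier of 17.9 kcal/mol and a reaction energy of -36.1 kcal/mol.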